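At the reactant end of the path the molecule is `N#CC[C@@:5]1([Br:4])[N:7]=[N:8]1`. It holds a three-membered ring made of one carbon and two nitrogen atoms. The ring carbon is C5, and besides N7 and N8 it bears Br4 and a methylene group, which in turn carries the cyano group. N7 and N8 are joined by a double bond, and C5 has four neighbours.

The step as drawn is `N#CC[C@@:5]1([Br:4])[N:7]=[N:8]1>>N#CC[C:5][Br:4].[N:7]#[N:8]`. As drawn, from left to right, this step is a loss of dinitrogen from a diazirine to a carbene. The right side holds two species, `N#CC[C:5][Br:4]` and `[N:7]#[N:8]`. C5-N7 and C5-N8 break, so C5 has two neighbours on the right, Br4 and the methylene carbon. N7-N8 is drawn double on the left and triple on the right. The cyano group and the methylene group are drawn alike on both sides.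

Energies and bond orders come in from here on: barriers are counted from the minimum at the reactant end of the path; unless something else is named they are given in electronic energy, in the gas phase, at B3LYP-D3(BJ)/def2-SVP, and the bond orders are of Wiberg's kind, in the IAO basis. The drawing leaves open the energy along the way from left to right and the state of the two ring bonds on it. How long are C5-N7 and C5-N8 at a point on the climb, and how high is the energy there? 24% of the way along the stretch of the path in which the bonds change the electronic energy at B3LYP-D3(BJ)/def2-SVP in the gas phase lies 31.0 kcal/mol above the minimum at the reactant end of the path; C5-N7 measures 1.90 Å (bond order 0.68), C5-N8 measures 1.65 Å (0.79).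

The path from the ring on the left to the two species on the right passes a transition state. How high is the barrier there? The calculation finds a barrier above the minimum at the reactant end of the path, in electronic energy at B3LYP-D3(BJ)/def2-SVP in the gas phase that comes to 33.7 kcal/mol, and beside it stands a barrier above the minimum at the reactant end of the path, in electronic energy at ωB97M-V/def2-TZVP//B3LYP-D3(BJ)/def2-SVP in the gas phase that comes to 34.0 kcal/mol.

The next matter is the place of that transition state on the path. Where does it lie? The transition state is reached at 36% of the stretch of the path in which the bonds change. The two breaking bonds have made 42% of their change in bond order at the transition state, on average: by that measure (under 40% early, over 60% late) it is central; where it lies on the way, in per cent of the stretch, is another measure. The path runs in one stage.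

As drawn, N7 and N8 leave C5 as one molecule of dinitrogen. What remains of C5-N7 and C5-N8 toward the close of the stretch in which they change? 97% of the way along the stretch of the path in which the bonds change the electronic energy at B3LYP-D3(BJ)/def2-SVP in the gas phase lies 17.6 kcal/mol above the minimum at the reactant end of the path; C5-N7 measures 2.74 Å (bond order 0.04), C5-N8 measures 2.49 Å (0.07).

The point at 97% of that stretch is not the path's end: its energy stands 6.6 kcal/mol above the minimum at the product end of the path. The calculation gives a reaction energy of 11.0 kcal/mol between the minima at the two ends of the path, in electronic energy at B3LYP-D3(BJ)/def2-SVP in the gas phase.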